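Notes to self on the cyano shift in `CC(=O)CC(N)C#N`. The forecaster thought at once of a nitrile turning into an isonitrile. The labelled reaction is `CC(=O)C[CH:5](N)[C:6]#[N:4]>>CC(=O)C[CH:5](N)[N+:4]#[C-:6]`. Reading the drawing: C5 carries the amino group, the chain that ends in the ketone, and the cyano carbon C6. In the product C5 is attached to N4, and C6 is the terminal atom with the formal negative charge. Two bonds change. C5-C6 breaks. C5-N4 forms. The three reacting atoms make a three-membered ring at the saddle point.

Now the forecast, in brief. The forecaster pictured the cyano fragment lying side-on to C5 with its triple bond kept whole. It reasoned that the fragment would take on anionic character while C5 would become cation-like. The forecaster argued that the amino group on C5 should steady this positive charge, and it expected the climb to be eased by that. The ketone chain was thought to be too remote to count for much against the amine. The forecaster judged the isonitrile to be the poorer partner in energy, so it expected the forward climb to exceed the reverse one. From the same thought the forecaster inferred that the saddle point should look like the product. It expected C5-N4 to be fairly well made and C5-C6 to be largely gone at that point. Both distances were expected to be long in the bridged geometry, with C5-N4 expected to be the shorter of the two.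

What does the calculation give? Geometry comes at the start. The starting nitrile has a C5-C6 distance of 1.48 Å at the reactant end of the path, and the isonitrile has a C5-N4 distance of 1.45 Å at the product end of the path. The saddle point shows lengths of 2.32 Å for C5-N4 and 2.27 Å for C5-C6 at the transition state, and it carries a single imaginary frequency of 234i cm-1. On the motion along that mode, of the stretching of the two forming and breaking bonds in the imaginary mode, C5-C6 makes up 59%.

For the electronic side a convention is needed: the charges are IAO charges and the bond orders are of Wiberg's kind, in the IAO basis, at B3LYP-D3(BJ)/def2-SVP. The calculation gives a C5-C6 bond order of 0.24 at the transition state and a C5-N4 bond order of 0.19. As for how far each has gone, C5-C6 has covered 78% of the way to its product bond order, while C5-N4 has covered 18% of the way to its product bond order. Averaged, the two forming and breaking bonds have made 48% of their change in bond order on average. On the sequence, along the path C5-C6 changes before C5-N4, and the path has a single stage.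

Next the charges, to see what happens to the migrating fragment. The calculation puts 0.10 e on C6 at the reactant end of the path and -0.30 e on C6 at the transition state. For the other end of the cyano group it gives -0.24 e on N4 at the reactant end of the path and -0.34 e on N4 at the transition state. The carbon being left has -0.01 e on C5 at the reactant end of the path and 0.16 e on C5 at the transition state.

Then the energies, with the convention stated once: barriers are counted from the minimum at the reactant end of the path; unless something else is named they are given in electronic energy, in the gas phase, at M06-2X/def2-TZVP//B3LYP-D3(BJ)/def2-SVP. The calculation gives a 48.7 kcal/mol barrier in electronic energy above the minimum at the reactant end of the path at M06-2X/def2-TZVP//B3LYP-D3(BJ)/def2-SVP in the gas phase. For the balance of the whole step it gives a reaction energy of 16.1 kcal/mol in electronic energy between the minima at the two ends of the path at M06-2X/def2-TZVP//B3LYP-D3(BJ)/def2-SVP in the gas phase.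

Verdicts, item by item. On the height of the climb: the blind forecast of 52.0 kcal/mol for the barrier in electronic energy above the minimum at the reactant end of the path at M06-2X/def2-TZVP//B3LYP-D3(BJ)/def2-SVP in the gas phase came out 3.3 kcal/mol too high. On where the saddle point lies along the path: the blind forecast that the transition state would be late does not hold: the saddle point is central. On the forming bond: the blind forecast of 2.00 Å for C5-N4 at the transition state came out 0.32 Å too short. On the breaking bond: the forecast of 2.20 Å for C5-C6 came out 0.07 Å too short, which counts as a hit.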